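`C[C:2]1=[CH:10][CH:8]=[C:4](Br)[CH2:3][S:1](=O)(=O)[CH2:6]1`

The sulfur atom S1 in `C[C:2]1=[CH:10][CH:8]=[C:4](Br)[CH2:3][S:1](=O)(=O)[CH2:6]1>>C[C:2](/[CH:10]=[CH:8]\[C:4](Br)=[CH2:3])=[CH2:6].O=[S:1]=O` carries two oxygen atoms and stands in a seven-membered ring between two methylene carbons, C3 and C6. C3 is bonded to C4, which bears the bromine atom, and C6 is bonded to C2, which bears the methyl group. The ring's two double bonds are drawn at C4-C8 and C10-C2, and C8 and C10 each carry one hydrogen atom. The step drawn here, read from left to right, is a cheletropic loss of sulfur dioxide from a 2,7-dihydrothiepine 1,1-dioxide to a hexa-1,3,5-triene whose middle double bond is cis along the chain. The bonds C3-S1 and C6-S1 break, which opens the ring and releases S1 with its two oxygen atoms as `O=S=O`. The bonds C3-C4 and C2-C6 each rise to a double bond, and C8-C10 rises to a double bond as well. C4-C8 and C10-C2 each drop to a single bond. What is new in the open chain `[CH2:6]=[C:2](C)/[CH:10]=[CH:8]\[C:4](=[CH2:3])Br` is its pair of methylene ends: C3 is now a terminal methylene on the bromine-bearing C4, and C6 is a terminal methylene on the methyl-bearing C2. The geometries come from B3LYP-D3(BJ)/def2-SVP; the barriers, electronic energies in the gas phase, count from the reactant at its lowest located minimum. This step's barrier reads 19.8 kcal/mol at B3LYP-D3(BJ)/def2-SVP and 25.1 kcal/mol at B3LYP-D3(BJ)/def2-TZVP, a move by +5.3 kcal/mol. Eight of ten of the 109 steps of its class computed alike show a move between +4.3 kcal/mol and +5.3 kcal/mol, with a median of +4.9 kcal/mol: this step lies at the upper edge of that span. What carries over to a next step computed alike is the barrier at B3LYP-D3(BJ)/def2-SVP plus the class's median, with an allowance of 0.6 kcal/mol, as an estimate of the barrier at B3LYP-D3(BJ)/def2-TZVP: in the class itself that held for eight of ten or more of the steps. Left as it stands, this step's 19.8 kcal/mol at B3LYP-D3(BJ)/def2-SVP lies 5.3 kcal/mol from its barrier at B3LYP-D3(BJ)/def2-TZVP; the sum with the median, 24.7 kcal/mol, is 0.4 kcal/mol off, within the allowance. None of the 109 steps counted is this step. B3LYP-D3(BJ)/def2-TZVP puts this step's barrier too low: on the same geometries ωB97M-V/def2-TZVP gives 36.7 kcal/mol.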